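`[CH:8]#[N+:4][O-:3].O=C1C=CC(=O)N1C[CH:7]=[CH2:1]>>O=C1C=CC(=O)N1C[C@@H:7]1[O:3][N:4]=[CH:8][CH2:1]1`

`Cl[C:8]#[N+:4][O-:3].O=C1C=CC(=O)N1C[CH:7]=[CH2:1]>>O=C1C=CC(=O)N1C[C@@H:7]1[O:3][N:4]=[C:8](Cl)[CH2:1]1`

The two reactions drawn here belong to one class: read from left to right, each is a 1,3-dipolar cycloaddition of a nitrile oxide to an alkene.

The single change between the two structures lies on C8: the hydrogen member carries a hydrogen atom there, the chloro member a chlorine atom. C8 is the carbon end of the nitrile oxide, which is drawn as the chain C8-N4-O3, with a triple bond between C8 and N4, a formal positive charge on N4 and a formal negative charge on O3. The alkene partner is identical in both members: a five-membered maleimide ring whose nitrogen carries an allyl group. The double bond of that allyl group, between the inner carbon C7 and the terminal carbon C1, is the one that reacts, while the double bond of the ring stays as drawn. In both members two bonds form: C8-C1 and O3-C7. No bond is drawn as breaking; C1-C7 drops to a single bond, and C8-N4 is drawn as a double bond in the products. The varied group therefore stands directly on an atom that gains a bond. Each product contains a new five-membered ring of O3, N4, C8, C1 and C7, and C7 keeps the methylene link to the maleimide nitrogen.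

Both members' barriers are counted from the separated molecules; the geometries come from B3LYP-D3(BJ)/def2-SVP for both levels; the kind of energy and the medium stay the same throughout: electronic energy, in the gas phase; a gap is called only where it is larger than 1.0 kcal/mol.

At M06-2X/def2-TZVP one finds a barrier of 14.7 kcal/mol for the hydrogen member and of 9.7 kcal/mol for the chloro member: the chloro member has the lower barrier, by 5.0 kcal/mol.

For the hydrogen member the barrier at ωB97M-V/def2-TZVP is 12.4 kcal/mol, for the chloro member it is 6.8 kcal/mol: the two lie 5.6 kcal/mol apart, and the chloro member has the lower barrier.

Going from M06-2X/def2-TZVP to ωB97M-V/def2-TZVP, the barrier of the hydrogen member moves by -2.3 kcal/mol, that of the chloro member by -2.9 kcal/mol; the gap between the two, counted as the chloro member's barrier less the hydrogen member's, changes from -5.0 kcal/mol to -5.6 kcal/mol, by 0.6 kcal/mol.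

With 865 pairs of 961 reactions of this class counted, the sizes of the moves have these medians: 3.1 kcal/mol for a barrier, 0.2 kcal/mol for a gap; for eight of ten gaps the move is 0.6 kcal/mol or less; 479 of the pairs have a gap that is called at M06-2X/def2-TZVP: at ωB97M-V/def2-TZVP the order is kept in 462 of these, turned round in none and too close to call in 17; this pair is among those counted.

Should a further pair of this class come up, take the gap at M06-2X/def2-TZVP as the estimate of the gap at ωB97M-V/def2-TZVP, usually to within 0.6 kcal/mol; a single barrier is another matter: its median move, 3.1 kcal/mol, is at least twice the gap's, 0.2 kcal/mol; what is counted is what the change of level does to a pair's gap, not the error of either level.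

With 0.6 kcal/mol, the move of this pair's gap lies within the allowance of 0.6 kcal/mol; the order of the two holds, with the chloro member the lower at M06-2X/def2-TZVP as at ωB97M-V/def2-TZVP.

How often such an estimate holds was counted on some computed cases of the class; for further cases it may hold less often.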